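`CC(C)([CH3:4])[n:8]1c2ccc(-c3cnc(N)nc3)cc2[n:10][c:9]1-[c:3]1[c:1]([C:2](=O)[NH:7]c2ccccn2)ccc[cH:5]1`

We draw a tert-butyl group and an amide on either side of the bond that turns, C9-C3: `CC(C)([CH3:4])[n:8]1c2ccc(-c3cnc(N)nc3)cc2[n:10][c:9]1-[c:3]1[c:1]([C:2](=O)[NH:7]c2ccccn2)ccc[cH:5]1`. The amide nitrogen carries H7 and a pyridine ring, and an aminopyrimidine ring hangs from the benzene ring of the benzimidazole, well away from the turning bond. Let us read the atoms that flank C9-C3 on the board. Around C9-C3, N8 bears a branched alkyl carbon, N10 is bare, C1 bears an acyl carbon and C5 bears a hydrogen. What happens here is a rotation around the bond linking two aromatic rings, by way of the flat form. We trace the turning ring with a finger around the board. Going through the plane brings N8 past C5 and N10 past C1. The source of the energies and geometries is a neural network potential, OrbMol v2.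

The forecaster began at the bond between C9 and C3 and saw both of its flanks as crowded. On the tert-butyl side, the methyl hydrogens such as H4 were held tightly, and the neighbouring hydrogen of the fused ring pushed the group still further toward the moving bond, so the forecaster took its press against C5 and H5 in the flat form as the main cost, even on the easier flat route. On the amide side, the forecaster judged the meeting of C2 with N10 much milder, for N10 carried only a lone pair and the amide could swing out of the benzene plane. The forecaster also suspected a hydrogen bond from H7 to N10 at the start, which the crowded transit might weaken or distort. That bond and some leftover conjugation led the forecaster to a strongly twisted start, short of a right angle. For the barrier, the forecaster let bending and splaying relax the tert-butyl contact, added a little for the amide and the hydrogen bond, and took a little back for conjugation regained in the flat form.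

The potential was fitted to ωB97M-V/def2-TZVPD. Now the energies go on the board. Counting starts at the starting minimum, in gas-phase electronic energy. The path climbs to a saddle point 14.2 kcal/mol above the start. The path was followed from one starting conformer. On the barrier the forecaster offered 23.0 kcal/mol, which is 8.8 kcal/mol too high. We then write down a return barrier of 11.6 kcal/mol. Counted from the start, the final form is 2.6 kcal/mol higher.

Next we sketch the geometry, marking the outset, the top and the finish along the path. At the top the angle between the two ring planes comes to 1°; it is about 75° at the outset and about 70° at the finish. The guess for the twist at the start, 70°, lay about 5° too narrow. The dihedral angle N8-C9-C3-C1 measures 179° at the top. How tight do the edges of the passing rings get? On the edge where N8 faces C5, the closest contact at the top is H4···H5 at 1.95 Å. At the top, where N10 meets C1, N10···C2 is down to 2.46 Å. What becomes of the contact between H7 and N10 along the path? The distance H7···N10 is 2.3 Å at the outset, 2.9 Å at the top and 3.1 Å at the finish. And what of the turning bond itself, with the angle beside it? C9-C3 measures 1.50 Å at the top, against 1.48 Å at the outset and 1.49 Å at the finish. The angle C9-C3-C5 is 121° at the outset, 127° at the top and 122° at the finish. The passage with N8 facing C1 was not computed.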